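The heavy atoms of the bonds to be made and broken carry their labels in the drawn reaction, `CS[C:3](=[S:7])[O:6][CH2:8][CH2:4]C1CC1>>CS[C:3]([SH:7])=[O:6].C1CC1[CH:4]=[CH2:8]`. As drawn, from left to right, this step is a Chugaev elimination. The bond H4-S7 is the one that forms, and the bonds H4-C4 and C8-O6 are the two that break. The reactant `CS[C:3](=[S:7])[O:6][CH2:8][CH2:4]C1CC1` is a xanthate ester. Its central carbon C3 is bonded to three atoms: the sulfur of a methylsulfanyl group, the sulfur S7 through a double bond, and the oxygen O6 through a single bond. O6 links C3 to the methylene carbon C8, which is bonded in turn to C4. C4 is also a methylene carbon: it bears the named hydrogen H4, one further hydrogen and a cyclopropyl group. H4 therefore stands on C4, and the sulfur S7 that receives it stands at the far end of the chain of atoms C4, C8, O6, C3 and S7. At the saddle point, the reacting atoms H4, S7, C3, O6, C8 and C4 form a ring of six atoms.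

Three further bonds change their order. C4-C8 rises to a double bond, and the alkene `[CH2:8]=[CH:4]C1CC1` separates as one product: C4 now bears one hydrogen and the cyclopropyl group, and C8 is a terminal methylene end. O6-C3 rises to a double bond and C3-S7 drops to a single bond, which gives the second product `CS[C:3](=[O:6])[SH:7]`: C3 now bears a carbonyl oxygen, and S7 bears the former H4 as a thiol hydrogen. The methylsulfanyl group and the three-membered carbon ring appear unchanged on the product side.

B3LYP-D3(BJ)/def2-SVP for energies, geometries and harmonic frequencies alike, an ideal gas at 298.15 K and 1 atm; in this class one molecule passes through the saddle point, and barriers count from the reactant at its lowest located minimum. From electronic to Gibbs free energy a barrier adds three changes: zero-point energy, thermal enthalpy, and entropy times minus the temperature. This reaction's barrier: 39.7 kcal/mol in electronic energy, 34.4 kcal/mol in free energy; the correction is -5.3 kcal/mol. By itself the entropy term is -0.6 kcal/mol: on one molecule's way to the saddle point, translation and nearly all rotation stay as they were. Over 109 counted reactions of the class: a median of -4.8 kcal/mol, -5.9 kcal/mol to -3.2 kcal/mol for four in five; here it lies inside that range. For a further reaction of the class: its electronic barrier less 4.8 kcal/mol, margin 1.6 kcal/mol: enough in at least four of five counted reactions. What the median correction gives here, 34.9 kcal/mol, misses the computed 34.4 kcal/mol by 0.5 kcal/mol: inside the margin.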